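I look first at the groups on the reacting atoms in `COC(=O)[N-:1][N+:9](C)=[CH2:8].COB(OC)[C:2]#[CH:7]>>COB(OC)[C:2]1=[CH:7][CH2:8][N:9](C)[N:1]1C(=O)OC`. N1 carries a methoxycarbonyl group and a formal negative charge. N9 carries a methyl group, a formal positive charge and a double bond to the methylene carbon C8. C2 carries boron, and the boron carries two methoxy groups. C7 carries only hydrogen. As drawn, from left to right, this step is a 1,3-dipolar cycloaddition of an azomethine imine to an alkyne. Partner A is `[CH2:8]=[N+:9](C)[N-:1]C(=O)OC`, which bears N1, C8 and N9, and partner B is `[CH:7]#[C:2]B(OC)OC`, which bears C2 and C7.

Now the bookkeeping of the drawing. Two bonds must form: C8-C7 and N1-C2. C8-N9 drops to a single bond. The triple bond C7-C2 is drawn double in the product. The product is drawn with a five-membered ring. I fix my terms now: by bond order is meant the Wiberg bond order in the IAO basis, by charge the IAO charge, at B3LYP-D3(BJ)/def2-SVP.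

What would one predict from the structures alone? The forecaster reasoned that the boryl group would polarize the triple bond and make C7 the more electrophilic alkyne carbon. It reasoned that C8 would carry the low-lying empty orbital of partner A, so this pair should make the tighter contact. The forecaster expected N1-C2 to stay behind, with a delocalized nitrogen at one end and the boron-bearing carbon at the other. It expected C8-C7 to be clearly further along at the saddle point, with N1-C2 the longer contact. The forecaster reasoned that the ester group on N1 would weaken that nitrogen as a nucleophile and push the barrier up. It expected the polarization by boron to hold the barrier down again.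

Now I go to the saddle point. The optimised structure has lengths of 2.09 Å for C8-C7 and 2.51 Å for N1-C2 at the transition state. The forecast of 2.20 Å for C8-C7 came out 0.11 Å too long, which counts as a hit. On the second contact, the forecast of 2.55 Å for N1-C2 came out 0.04 Å too long, which counts as a hit. For comparison, the bonds finish with C8-C7 at 1.51 Å at the product end of the path and N1-C2 at 1.41 Å.

How far has each bond come? C8-C7 stands at 37% of its change in bond order at the transition state, and N1-C2 stands at 16% of its change in bond order. Along the path C8-C7 changes before N1-C2. The blind forecast that C8-C7 would be further along than N1-C2 at the transition state holds: at the transition state, C8-C7 is further along than N1-C2. Where does the saddle point sit? The saddle point is early. How many stages are there? The path has a single stage.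

Which partner gives electrons? Partner A has given up 0.05 e of charge at the transition state, and partner B has taken up 0.05 e of charge at the transition state. I check the orbitals next. The gap from the HOMO of partner B to the LUMO of partner A at B3LYP-D3(BJ)/def2-SVP, 6.1 eV, is larger than the gap from the HOMO of partner A to the LUMO of partner B at B3LYP-D3(BJ)/def2-SVP, 5.6 eV.

Now the energies. What follows is electronic energy at ωB97M-V/def2-TZVP on geometries from B3LYP-D3(BJ)/def2-SVP in the gas phase, with each barrier counted from the separated molecules, wherever nothing else is named. What does it cost to bend each partner into shape? The electronic distortion energy of partner B at B3LYP-D3(BJ)/def2-SVP in the gas phase, 7.7 kcal/mol, is smaller than that of partner A, 9.5 kcal/mol. Against that cost stands an electronic interaction energy of -21.9 kcal/mol between the two distorted partners at the transition state at B3LYP-D3(BJ)/def2-SVP in the gas phase.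

How high is the climb? The calculation finds a barrier of 2.4 kcal/mol at ωB97M-V/def2-TZVP//B3LYP-D3(BJ)/def2-SVP in the gas phase, in electronic energy, above the separated molecules. The blind forecast of 15.0 kcal/mol for the barrier in electronic energy above the separated molecules at ωB97M-V/def2-TZVP//B3LYP-D3(BJ)/def2-SVP in the gas phase came out 12.6 kcal/mol too high. Where does the step end? It closes with a -63.5 kcal/mol reaction energy at ωB97M-V/def2-TZVP//B3LYP-D3(BJ)/def2-SVP in the gas phase, in electronic energy, between the separate, relaxed molecules of the two sides.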